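Start with what hangs on the reacting atoms in `N#CC[N:9]=[N+:4]=[N-:1].COc1cccc(C[C:3]#[CH:8])c1>>COc1cccc(C[c:3]2[n:1][n:4][n:9](CC#N)[cH:8]2)c1`. N9, the inner nitrogen of the azide, carries a methylene group with a cyano group on it. N1 is the bare terminal nitrogen, and N4 sits between the two. C3, the inner alkyne carbon, carries a methylene group that leads to a benzene ring with a methoxy group. C8 is the terminal alkyne carbon and carries only its hydrogen. As drawn, from left to right, this step is a 1,3-dipolar cycloaddition of an azide to an alkyne. Two bonds form, N9-C8 and N1-C3. The product `COc1cccc(Cc2cn(CC#N)nn2)c1` holds a five-membered ring.

The forecaster reasoned that the cyanomethyl group would withdraw electrons from the azide. It reasoned that this would make the azide a slightly better acceptor toward the alkyne. The forecaster judged the alkyne unactivated because its distant ring could not conjugate with the triple bond. The forecaster expected a barrier somewhat eased by the electron-poor azide. It reasoned that trading a triple bond and the azide's cumulated double bonds for two new bonds and an aromatic ring should be strongly exothermic.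

Now for the energies: unless the sentence names something else, read every energy as electronic energy at ωB97M-V/def2-TZVP on geometries from B3LYP-D3(BJ)/def2-SVP in the gas phase and every barrier as measured from the separated molecules. The calculation arrives at a barrier of 19.1 kcal/mol at ωB97M-V/def2-TZVP//B3LYP-D3(BJ)/def2-SVP in the gas phase, in electronic energy, above the separated molecules. The blind forecast of 25.0 kcal/mol for the barrier in electronic energy above the separated molecules at ωB97M-V/def2-TZVP//B3LYP-D3(BJ)/def2-SVP in the gas phase turned out 5.9 kcal/mol too high.

With zero-point energy included, the saddle point stands at a barrier of 19.7 kcal/mol at ωB97M-V/def2-TZVP//B3LYP-D3(BJ)/def2-SVP in the gas phase, in electronic energy with zero-point energy, above the separated molecules. Going from electronic energy to electronic energy with zero-point energy at B3LYP-D3(BJ)/def2-SVP in the gas phase moves the barrier, counted from the separated molecules, by 0.6 kcal/mol: the two values count as about the same. The enthalpy of activation is the difference in heat content between the transition state and the starting molecules. Here that comes to a barrier of 19.5 kcal/mol at ωB97M-V/def2-TZVP//B3LYP-D3(BJ)/def2-SVP in the gas phase, in enthalpy, above the separated molecules. Free energy brings a barrier of 31.3 kcal/mol at ωB97M-V/def2-TZVP//B3LYP-D3(BJ)/def2-SVP in the gas phase, in free energy (harmonic, 1 atm), above the separated molecules. Going from electronic energy to free energy (harmonic, 1 atm) at B3LYP-D3(BJ)/def2-SVP in the gas phase raises the barrier, counted from the separated molecules, by 12.2 kcal/mol. With the low modes treated after Grimme, the figure becomes a barrier of 33.0 kcal/mol at ωB97M-V/def2-TZVP//B3LYP-D3(BJ)/def2-SVP in the gas phase, in free energy (low modes after Grimme, 1 atm), above the separated molecules. The change of standard state gives a barrier of 29.4 kcal/mol at ωB97M-V/def2-TZVP//B3LYP-D3(BJ)/def2-SVP in the gas phase, in free energy (harmonic, 1 M), above the separated molecules. The same change with the Grimme treatment gives a barrier of 31.1 kcal/mol at ωB97M-V/def2-TZVP//B3LYP-D3(BJ)/def2-SVP in the gas phase, in free energy (low modes after Grimme, 1 M), above the separated molecules.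

Now the method. Level after level on the same structures (the saddle point and the minima on both sides, from B3LYP-D3(BJ)/def2-SVP), the barrier in electronic energy above the separated molecules in the gas phase reads 13.6 kcal/mol at B3LYP-D3(BJ)/def2-SVP, 12.1 kcal/mol at B3LYP-D3(BJ)/6-31G(d), 16.8 kcal/mol at B3LYP-D3(BJ)/def2-TZVP and 19.1 kcal/mol at ωB97M-V/def2-TZVP. Two of these can be set against the level that made the geometries. Set against B3LYP-D3(BJ)/def2-SVP, B3LYP-D3(BJ)/6-31G(d)//B3LYP-D3(BJ)/def2-SVP lowers the barrier, counted from the separated molecules, by 1.5 kcal/mol; both barriers are in electronic energy in the gas phase. Set against B3LYP-D3(BJ)/def2-SVP, B3LYP-D3(BJ)/def2-TZVP//B3LYP-D3(BJ)/def2-SVP raises the barrier, counted from the separated molecules, by 3.2 kcal/mol; both barriers are in electronic energy in the gas phase.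

Solvent comes last. The barrier, counted from the separated molecules, rises by 1.8 kcal/mol on the way from the gas phase into a conductor-like polarizable continuum model of acetonitrile, at B3LYP-D3(BJ)/def2-SVP, in electronic energy. With the second acetonitrile model, the barrier, counted from the separated molecules, moves by 0.6 kcal/mol on the way from the gas phase into the SMD (solvation model based on density) continuum model of acetonitrile, at B3LYP-D3(BJ)/def2-SVP, in electronic energy: the two values count as about the same. For toluene, the barrier, counted from the separated molecules, moves by 0.3 kcal/mol on the way from the gas phase into the SMD (solvation model based on density) continuum model of toluene, at B3LYP-D3(BJ)/def2-SVP, in electronic energy: the two values count as about the same.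

That leaves where the step leads. The path shows a -70.4 kcal/mol reaction energy at B3LYP-D3(BJ)/def2-SVP in the gas phase, in electronic energy, between the minima at the two ends of the path. The calculation then has a -71.8 kcal/mol reaction energy at ωB97M-V/def2-TZVP//B3LYP-D3(BJ)/def2-SVP in the gas phase, in electronic energy, between the minima at the two ends of the path. Beside these stands a -74.6 kcal/mol reaction energy at ωB97M-V/def2-TZVP//B3LYP-D3(BJ)/def2-SVP in the gas phase, in electronic energy, between the separate, relaxed molecules of the two sides. The blind forecast of -62.0 kcal/mol for the reaction energy in electronic energy between the separate, relaxed molecules of the two sides at ωB97M-V/def2-TZVP//B3LYP-D3(BJ)/def2-SVP in the gas phase turned out 12.6 kcal/mol too high.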